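What sits on the reacting atoms, before anything is assumed? The step as drawn is `C/[CH:6]=[S+:9]/[O-:8].C[C:4]#[C:2]Br>>C[C@@H:6]1[S:9][O:8][C:4](C)=[C:2]1Br`. C6 carries a methyl group and one hydrogen and is double-bonded to S9, which carries a formal positive charge and holds O8, the atom with the formal negative charge. On the other partner a triple bond joins C2, which bears the bromine, to C4, which bears a methyl group. As drawn, from left to right, this step is a 1,3-dipolar cycloaddition of a sulfine (a thiocarbonyl oxide) to an alkyne. Two bonds form, C6-C2 and O8-C4, and C6-S9 drops to a single bond. In the product C2-C4 is drawn as a double bond, inside a five-membered ring that keeps sulfur and oxygen side by side.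

What could be expected from this drawing alone? The forecaster reasoned that the sulfine would be a weak dipole. It also expected the triple bond to bend considerably on the way to the saddle point. The forecaster argued that the bromine would polarise the alkyne only mildly. The forecaster concluded that these factors should fix the height of the barrier. For the whole step the forecaster reasoned that two pi bonds would be traded for two single bonds with a strong gain. It judged that the weak sulfur-oxygen bond and the ring of the product would pay part of that gain back, and it thought that losing the stabilisation of the sulfine would do the same. The step should then release energy on balance.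

How high is the barrier, then? First the terms of the count: unless something else is named, an energy here is an electronic energy at ωB97M-V/def2-TZVP on geometries from B3LYP-D3(BJ)/def2-SVP in the gas phase, and a barrier is counted from the separated molecules. On those terms the calculation gives a 19.8 kcal/mol barrier in electronic energy above the separated molecules at ωB97M-V/def2-TZVP//B3LYP-D3(BJ)/def2-SVP in the gas phase. The blind forecast of 22.0 kcal/mol for the barrier in electronic energy above the separated molecules at ωB97M-V/def2-TZVP//B3LYP-D3(BJ)/def2-SVP in the gas phase came out 2.2 kcal/mol too high.

Can the count begin elsewhere? A second count comes to a 24.8 kcal/mol barrier in electronic energy above the complex of the two partners at ωB97M-V/def2-TZVP//B3LYP-D3(BJ)/def2-SVP in the gas phase.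

How far apart do the two zeros lie on the level of the geometries? There, counted from the complex of the two partners the barrier in electronic energy at B3LYP-D3(BJ)/def2-SVP in the gas phase is 7.9 kcal/mol higher than counted from the separated molecules. Keep basis-set superposition in mind: with a double-zeta basis, partners that sit close use each other's basis functions, so the complex and the saddle point both come out a few kcal/mol too low relative to the separated molecules.

The next thing to test is the method, with the geometries left alone. What do other levels make of the same structures? The barrier in electronic energy above the separated molecules in the gas phase, always with the saddle point and the minima on both sides as optimised at B3LYP-D3(BJ)/def2-SVP, comes to 9.7 kcal/mol at B3LYP-D3(BJ)/def2-SVP, 17.5 kcal/mol at B3LYP/6-31G(d), 16.8 kcal/mol at B3LYP-D3(BJ)/def2-TZVP, 16.6 kcal/mol at PBE0-D3(BJ)/def2-TZVP and 19.8 kcal/mol at ωB97M-V/def2-TZVP. Each shift can be read on its own. First, going from B3LYP-D3(BJ)/def2-SVP to B3LYP/6-31G(d)//B3LYP-D3(BJ)/def2-SVP, in electronic energy in the gas phase, raises the barrier, counted from the separated molecules, by 7.8 kcal/mol. Then going from B3LYP-D3(BJ)/def2-SVP to B3LYP-D3(BJ)/def2-TZVP//B3LYP-D3(BJ)/def2-SVP, in electronic energy in the gas phase, raises the barrier, counted from the separated molecules, by 7.1 kcal/mol, and going from B3LYP-D3(BJ)/def2-SVP to PBE0-D3(BJ)/def2-TZVP//B3LYP-D3(BJ)/def2-SVP, in electronic energy in the gas phase, raises the barrier, counted from the separated molecules, by 6.9 kcal/mol.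

What remains to vary is the surrounding continuum. Here going from the gas phase to a conductor-like polarizable continuum model of acetonitrile at B3LYP-D3(BJ)/def2-SVP, in electronic energy, raises the barrier, counted from the separated molecules, by 3.6 kcal/mol, and going from the gas phase to the SMD (solvation model based on density) continuum model of acetonitrile at B3LYP-D3(BJ)/def2-SVP, in electronic energy, raises the barrier, counted from the separated molecules, by 2.9 kcal/mol. Then going from the gas phase to a conductor-like polarizable continuum model of toluene at B3LYP-D3(BJ)/def2-SVP, in electronic energy, raises the barrier, counted from the separated molecules, by 1.9 kcal/mol, and going from the gas phase to the SMD (solvation model based on density) continuum model of toluene at B3LYP-D3(BJ)/def2-SVP, in electronic energy, raises the barrier, counted from the separated molecules, by 1.7 kcal/mol.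

Where does the step lead? The path spans a -61.9 kcal/mol reaction energy in electronic energy between the minima at the two ends of the path at B3LYP-D3(BJ)/def2-SVP in the gas phase. It also spans a -53.2 kcal/mol reaction energy in electronic energy between the minima at the two ends of the path at ωB97M-V/def2-TZVP//B3LYP-D3(BJ)/def2-SVP in the gas phase. The two sides show a -58.2 kcal/mol reaction energy in electronic energy between the separate, relaxed molecules of the two sides at ωB97M-V/def2-TZVP//B3LYP-D3(BJ)/def2-SVP in the gas phase. On the energy of the whole step, the blind forecast of -29.0 kcal/mol for the reaction energy in electronic energy between the separate, relaxed molecules of the two sides at ωB97M-V/def2-TZVP//B3LYP-D3(BJ)/def2-SVP in the gas phase came out 29.2 kcal/mol too high.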